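Which bonds have to be made and broken, atom label by atom label, in `[H]/[N:9]=[CH:1]\C.C=[CH:4][C:6](C)(C)[NH2:7]>>C[C:6](C)=[NH:7].C=[CH:4][CH:1](C)[NH2:9]`? Steps of two public data sets, computed anew, with the same pattern of forming, breaking and order-changing bonds between the same elements make up its class.

What are the two molecules on the left? One is an imine. N9 carries one hydrogen and is doubly bonded to C1, and C1 bears one hydrogen and a methyl group. The other is an amine. C6 carries no hydrogen: it bears two methyl groups, the nitrogen N7 and C4. C4 is the inner carbon of a vinyl group, and the far end of that group is a methylene. N7 carries two hydrogens, and H7 is one of them. Every atom on both sides is neutral as drawn.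

Which bonds change? C4-C1 forms and C6-C4 breaks: the vinyl group leaves C6 and is bound to C1 through C4. H7-N9 forms and N7-H7 breaks: H7 leaves N7 and is bound to N9. C1-N9 drops to a single bond, and C6-N7 rises to a double bond. The double bond of the vinyl group stands on both sides as drawn.

What shape do the reacting atoms take at the saddle point? There they form a ring of six atoms, which runs C1, C4, C6, N7, H7, N9 and closes back on C1.

What is new on the right? Again there is one imine and one amine. The new imine has its two methyl groups on C6, and its nitrogen N7 keeps one hydrogen. In the new amine, C1 bears the vinyl group beside its methyl group and its hydrogen.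

The geometries come from B3LYP-D3(BJ)/def2-SVP; the barriers, electronic energies in the gas phase, count from the separated molecules. +2.2 kcal/mol: by so much this step's barrier moves from M06-2X/def2-TZVP, 62.2 kcal/mol, to ωB97M-V/def2-TZVP, 64.4 kcal/mol. Its class, 88 steps computed alike, has a median of +1.9 kcal/mol for that change, with eight of ten from +0.4 kcal/mol to +2.6 kcal/mol: this step lies inside that span. Add the class's median to a barrier at M06-2X/def2-TZVP: in eight of ten or more of these steps the sum lay within 1.5 kcal/mol of the barrier at ωB97M-V/def2-TZVP; on a next step of the class allow for as much. This step's own sum, 64.1 kcal/mol, misses its barrier at ωB97M-V/def2-TZVP by 0.3 kcal/mol: within the allowance; taken as it is, the barrier at M06-2X/def2-TZVP misses that at ωB97M-V/def2-TZVP by 2.2 kcal/mol; this step is itself among the 88 steps counted.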